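The ring of atoms in which the bonds change belongs to the step `C1C[O:6][CH2:8][CH:9]=[CH:5]C1>>C1C[O:6][C@H:5]([CH:9]=[CH2:8])C1`: at the saddle point O6, C8, C9 and C5 form a ring of four atoms. What changes in this step is this: a carbon-oxygen bond forms, a carbon-oxygen bond breaks, a carbon-carbon single bond becomes a double bond and a carbon-carbon double bond becomes a single bond; the class of this step holds steps that start from one molecule, taken from two public data sets and computed anew, that share one pattern of such changes with it. Of a structure only the changing bonds, and which of them have an atom in common, decide on membership; 10 non-hydrogen atoms is the largest member's size.

What is the starting molecule? It is a seven-membered ring of six carbon atoms and one oxygen atom, O6, an ether oxygen with two carbon neighbours. One neighbour is C8, a methylene carbon bonded to C9. C9 carries a double bond to C5. Three methylene groups link C5 back to O6 on the other side of the ring.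

What sits at the reacting atoms? Beyond the ring members they bear hydrogen alone: two on C8, one each on C9 and C5.

Which bonds change? O6-C5 forms, joining the oxygen to the carbon at the other end of the double bond. O6-C8 breaks. C9-C5 drops to a single bond, and C8-C9 rises to a double bond.

What is new in the product? A five-membered ring closes from O6, C5 and the three methylene groups. C5 is now a stereocentre bearing hydrogen and a vinyl group, whose methylene end is C8.

The two barriers are taken from the minimum at the reactant end of the path; one level serves throughout, B3LYP-D3(BJ)/def2-SVP in the gas phase, for geometries and harmonic frequencies too; in this class one molecule passes through the saddle point. Vibrations keep half a quantum each even at absolute zero: the zero-point energy; its change on the way to the saddle point goes into the barrier. In electronic energy the barrier is 68.5 kcal/mol, with zero-point energy 65.3 kcal/mol: this step's correction comes to -3.2 kcal/mol. 284 steps counted for the class: a median correction of -2.5 kcal/mol, four in five between -3.2 kcal/mol and -1.6 kcal/mol; this step's correction lies at the lower end of that range. On a further step of the class take 2.5 kcal/mol off the electronic barrier and keep a margin of 0.9 kcal/mol: that held in at least four of five counted steps. What the median correction gives here, 66.0 kcal/mol, misses the computed 65.3 kcal/mol by 0.7 kcal/mol: inside the margin.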